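Question: for the step `C=[C:3]=[N:9][C:7](=O)[C:6](C)=O>>C=[C:3]([N:9]=[C:7]=O)[C:6](C)=O`, how high is the barrier, how long are the two changing bonds at the saddle point, and where does the saddle point stand between the two sides?

The forecaster could see the two drawn structures, the list of bonds that change, the level and the medium. No number of the calculation was available to it. The reactant is `C=[C:3]=[N:9][C:7](=O)[C:6](C)=O` and the product is `C=[C:3]([N:9]=[C:7]=O)[C:6](C)=O`. In the reactant C6, the carbonyl carbon of the acetyl group, is bonded to C7, and C7 is bonded to N9. In the product C6 is bonded to C3. Between the two pictures C6-C3 forms and C6-C7 breaks. C3-N9 drops to a single bond, and N9-C7 rises to a double bond. The four atoms C3, N9, C7 and C6 make up the ring of the transition state.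

The forecaster pictured the acetyl carbon as partly bonded to both C7 and C3 in that ring. It reasoned that the central carbon of the cumulated unit would accept a new bond readily. It thought that the migrating carbonyl carbon could use its own pi system at both termini, so that the shift should be easier than a plain four-centre one. The forecaster judged the cumulated group of the product to be very stable, and it expected the barrier to come out accordingly. On the geometry, the forecaster argued that the four-membered ring should force both partial bonds close. It expected the forming bond to be the longer of the two. On the position, the forecaster reasoned that the energy release would pull the transition state toward the reactant, while the ring would keep both bond changes advanced. It concluded that the transition state should be central.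

Now the geometry of the calculation. The saddle point shows 2.13 Å for C6-C3 and 2.00 Å for C6-C7 at the transition state. For what comes next, the bond orders are of Wiberg's kind, in the IAO basis and the charges are IAO charges, at B3LYP-D3(BJ)/def2-SVP on the data set's geometries. At these two bonds the calculation gives a C6-C3 bond order of 0.31 at the transition state and a C6-C7 bond order of 0.37. On each bond's share of its change: C6-C3 has made 32% of its change in bond order, and C6-C7 has made 58% of its change in bond order. In the other two ring bonds the calculation gives an N9-C7 bond order of 1.34 and a C3-N9 bond order of 1.38.

The question of height comes next, and here energies are given in electronic energy at B3LYP-D3/TZVP in the gas phase, unless something else is named, and a barrier is counted from the reactant as the data set optimised it on its own. The RGD1 data set gives the energies, at B3LYP-D3/TZVP; ours, on the set's geometries, are the bond orders and charges, at B3LYP-D3(BJ)/def2-SVP; the set assigned the saddle point to this reaction with a trained classifier, and it reports no path followed from it at a DFT level. For the forward direction the calculation gives a 66.1 kcal/mol barrier in electronic energy at B3LYP-D3/TZVP in the gas phase (above the reactant as the data set optimised it on its own). Between the two sides it gives a reaction energy of -27.5 kcal/mol in electronic energy at B3LYP-D3/TZVP in the gas phase (between the molecules of the two sides, each as the data set optimised it on its own). For the way back it gives a reverse barrier of 93.6 kcal/mol in electronic energy at B3LYP-D3/TZVP in the gas phase (above the product as the data set optimised it on its own).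

The verdicts come item by item. On the forming bond: the blind forecast of 2.12 Å for C6-C3 at the transition state is 0.01 Å shorter than the calculated value and counts as a hit. On the breaking bond: the forecast of 1.96 Å for C6-C7 is 0.04 Å shorter than the calculated value and counts as a hit. On the position of the saddle point: the blind forecast that the transition state would be central holds: the saddle point is central. On the barrier: the blind forecast of 31.0 kcal/mol for the barrier in electronic energy at B3LYP-D3/TZVP in the gas phase (above the reactant as the data set optimised it on its own) lies 35.1 kcal/mol under the calculated value.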